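The starting material is `NN/C=C\C(N)=O`, with labels `NC(=O)/[CH:7]=[CH:9]\[NH:1]N`. Read from the right, a hydrazine unit hangs on an alkene carbon: N1 carries one hydrogen and the terminal amino group, and it is bonded to C9. C9 is double-bonded to C7, and C7 carries the primary amide. The product is `NC(=O)[C@@H:7]1[CH-:9][N@@H+:1]1N`. N1, C9 and C7 now sit in a ring of three atoms. As drawn, N1 bears a positive formal charge, while C9 keeps one hydrogen and bears a negative formal charge. The amide stays on C7 and the amino group stays on N1.

Only one new bond is needed for this: N1-C7 forms. C9-C7 drops to a single bond in the same step. Nothing breaks, and the reacting atoms at the saddle point form a ring of three atoms.

Where can a chemist look for a first number before touching this molecule itself? There is a set of related reactions to lean on.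

What makes these reactions one class: N1-C7 forms, and C9-C7 and N1-C9 change their bond order; one reactant molecule; the RGD1 data set, computed anew at B3LYP-D3(BJ)/def2-SVP. Nothing else is shared by rule. The numbers of the class are counted over 33 of the reactions of this class from the RGD1 data set that we have computed anew, drawn by lot, each with a path of our own that joins its two ends.

Geometry comes ahead of energy. How close do the two atoms of the new bond stand at the top of the path? Across that set the count yields a median N1-C7 length of 1.84 Å at the transition states of the class, and toward the long end a 90th-percentile N1-C7 length of 1.94 Å. Carried over to the present molecule, the class card's estimate of 1.85 Å for N1-C7 at the transition state, made without this reaction, came out 0.08 Å too long. The optimised saddle point itself has an N1-C7 distance of 1.77 Å at the transition state. As to its place along the path, the transition state is late.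

Now the energies, and a word on how they are counted: barriers are counted from the minimum at the reactant end of the path; unless something else is named they are given in electronic energy, in the gas phase, at ωB97M-V/def2-TZVP//B3LYP-D3(BJ)/def2-SVP.

How high is the climb in the related set? The anchor is a median barrier of the class of 62.9 kcal/mol in electronic energy above the minimum at the reactant end of the path. The spread around it runs from a 10th-percentile barrier of the class of 50.2 kcal/mol to a 90th-percentile barrier of the class of 87.7 kcal/mol. The products of that set lie at a median reaction energy of the class of 52.7 kcal/mol in electronic energy.

What does this give for the hydrazine-substituted acrylamide in hand? Put to the test, the class card's estimate of 62.7 kcal/mol for the barrier in electronic energy above the minimum at the reactant end of the path at ωB97M-V/def2-TZVP//B3LYP-D3(BJ)/def2-SVP in the gas phase, made without this reaction, came out 22.3 kcal/mol too low. How reliable is this way of estimating over the whole set? The check gives a mean absolute error of 12.5 kcal/mol for the card's own estimate of the barrier in electronic energy (the median of the other members), each member left out in turn.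

Last come the molecule's own computed energies. The charge-separated ring product corresponds to a reaction energy of 72.8 kcal/mol in electronic energy between the minima at the two ends of the path at ωB97M-V/def2-TZVP//B3LYP-D3(BJ)/def2-SVP in the gas phase. For the ring closure itself the calculation finds a barrier of 85.0 kcal/mol in electronic energy above the minimum at the reactant end of the path at ωB97M-V/def2-TZVP//B3LYP-D3(BJ)/def2-SVP in the gas phase.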